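Three bonds have to change in `CC(=O)N(C)[C:7]1=[CH:9][CH2:6][CH:10]=[CH:1][CH2:5]1>>CC(=O)N(C)[c:7]1[cH:9][cH:6][cH:10][cH:1][cH:5]1.[H][H]`: H6-H5 forms, while H6-C6 and C5-H5 break. As drawn, from left to right, this step is a loss of dihydrogen from a cyclohexa-1,4-diene to an arene. On the left stands one molecule, a six-membered carbon ring with two double bonds and an amide nitrogen as its one substituent. That nitrogen also carries a methyl group and an acetyl group. Its partner in the ring is C7, which is doubly bonded to C9; the second double bond lies between C10 and C1. H6 sits on C6, a methylene carbon between C9 and C10 that holds one further hydrogen. H5 sits on C5, also a methylene carbon with one further hydrogen, between C7 and C1. On the right stand two molecules: dihydrogen, made of H6 and H5, and an amide whose nitrogen bears a phenyl ring through C7. In that ring C5 and C6 each hold one hydrogen. C6-C9, C6-C10, C7-C5 and C5-C1, single on the left, gain double-bond character. The six bonds of the product ring are drawn alike, C9-C7 and C1-C10 included. Each reaction energy is taken between the separate, relaxed molecules of the two sides; electronic energies in the gas phase are used throughout; both levels are run on one set of geometries, from B3LYP-D3(BJ)/def2-SVP. For this step the calculation gives a reaction energy of -1.0 kcal/mol at B3LYP-D3(BJ)/def2-SVP and of -2.8 kcal/mol at B3LYP-D3(BJ)/def2-TZVP: the reaction energy shifts by -1.8 kcal/mol. In this class, with 117 steps counted, the median shift is -1.9 kcal/mol and eight of ten fall between -2.1 kcal/mol and -1.6 kcal/mol; this step is among those counted and lies inside that span. For a further step in this class, the reaction energy at B3LYP-D3(BJ)/def2-TZVP is estimated as the one at B3LYP-D3(BJ)/def2-SVP less 1.9 kcal/mol; 0.3 kcal/mol is the margin, that span's farthest reach from its median; what the margin covers is the shift's spread among the counted steps, not the error of either level. Applied to this step, the rule turns -1.0 kcal/mol into -2.9 kcal/mol (less 1.9 kcal/mol), where B3LYP-D3(BJ)/def2-TZVP gives -2.8 kcal/mol; the two values lie 0.1 kcal/mol apart, inside the margin.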